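`CC(C)C=[C:4]=[O:2].CO[C:1](C)=[C:7]=O`

I start with the substituents. A methoxy group and a methyl group sit on C1. C1 is double-bonded to C7, and C7 carries a terminal oxygen. That is one ketene. In the other molecule, C4 is double-bonded to O2. The second double bond of C4 goes to a carbon with one hydrogen and an isopropyl group. That is the other ketene. I write the step down: `CC(C)C=[C:4]=[O:2].CO[C:1](C)=[C:7]=O>>CO[C@@:1]1(C)/[C:4](=C/C(C)C)[O:2][C:7]1=O`.

Now I read the right-hand side. C1, C4, O2 and C7 make a four-membered ring. O2 stands between C4 and C7. C1 stands between C4 and C7 on the other side. C1 now has four neighbours: the methoxy oxygen, the methyl carbon, C4 and C7. It is drawn as a stereocentre. C7 keeps its oxygen outside the ring as a carbonyl. C4 keeps its double bond to the carbon outside the ring, and the isopropyl group stays on that carbon.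

That fixes the bookkeeping. Two bonds form: C1-C4 and C7-O2. C1-C7 drops to a single bond. C4-O2 drops to a single bond. Nothing breaks outright.

The step drawn here, read from left to right, is a [2+2] cycloaddition of two ketenes to a 4-alkylidene beta-lactone (the diketene type).

Before any number, I turn to a blind forecast made from these structures. The forecaster reasoned, mistakenly, that the methoxy group would make C1 strongly nucleophilic; that group pushes π density toward C7, and C1 owes its nucleophilicity to the ketene's terminal oxygen. It reasoned that C4 should be the electrophilic site and that O2 should be the nucleophilic end. The forecaster expected C1 to attack C4 first and to push electron density onto O2. O2 should then close onto C7. So C1-C4 was expected to change before C7-O2. The forecaster thought the methoxy group would make a charge-separated stretch comfortable. It expected a path in two stages, with carbon-carbon bond formation and then ring closure by oxygen. The transition state should sit centrally, near the middle of the carbon-carbon bond formation. The forecaster reasoned that the methoxy group and the alkyl group should lower the barrier relative to unsubstituted ketenes. It also guessed a value for that barrier above the encounter complex.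

Now I walk the path from the complex toward the ring. Unless something else is named, an energy here is an electronic energy at B3LYP-D3(BJ)/def2-SVP in the gas phase, and a barrier is counted from the complex of the two partners. Bond orders are Wiberg bond orders in the IAO basis. I watch the two forming contacts on the way up, and I take their lengths and orders as a pair.

25% into the stretch of the path in which the bonds change, the electronic energy at B3LYP-D3(BJ)/def2-SVP in the gas phase stands at 16.1 kcal/mol above the complex of the two partners; C1-C4 is 2.03 Å long (bond order 0.31), C7-O2 is 2.54 Å long (0.07).

Next I need the saddle itself. Where along the stretch does it sit? The transition state lies at 32% of the stretch of the path in which the bonds change. How high is it? The calculation gives a 17.1 kcal/mol barrier in electronic energy above the complex of the two partners at B3LYP-D3(BJ)/def2-SVP in the gas phase. Beside it stands a 17.7 kcal/mol barrier in electronic energy above the complex of the two partners at ωB97M-V/def2-TZVP//B3LYP-D3(BJ)/def2-SVP in the gas phase. The blind forecast of 17.0 kcal/mol for the barrier in electronic energy above the complex of the two partners at B3LYP-D3(BJ)/def2-SVP in the gas phase was 0.1 kcal/mol too low, which counts as a hit.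

On the position of the saddle, the blind forecast that the transition state would be central does not hold: judged by how far the bond changes have come, the transition state is early. At the transition state, C7-O2 is less advanced than C1-C4.

Do the two new bonds move as a pair, or one after the other? C1-C4 reaches half of its change at 34% of the stretch of the path in which the bonds change. C7-O2 reaches half of its change at 66% of that stretch. The blind forecast that C1-C4 would change before C7-O2 along the path holds: along the path C1-C4 changes before C7-O2.

And the shape of the whole path? The forecast that the path would run in two stages does not hold: the path has a single stage.

I go on past the saddle and look at the same two bonds once more.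

97% into the stretch of the path in which the bonds change, the electronic energy at B3LYP-D3(BJ)/def2-SVP in the gas phase stands at 20.9 kcal/mol below the complex of the two partners; C1-C4 is 1.52 Å long (bond order 0.91), C7-O2 is 1.44 Å long (0.91). The point at 97% of that stretch is not the path's end: its energy stands 13.6 kcal/mol above the minimum at the product end of the path. The calculation puts the step at a -34.5 kcal/mol reaction energy in electronic energy between the minima at the two ends of the path at B3LYP-D3(BJ)/def2-SVP in the gas phase.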